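The reaction as drawn is `COC(=O)[C:3]1=[CH:5][C@H:8]2[C@H](C)[C@@H](C=O)[C@@H:4]1[O:9][C:6]2=O>>COC(=O)[C:3]1=[CH:4][C@H](C=O)[C@@H](C)[CH:8]=[CH:5]1.O=[C:6]=[O:9]`. As drawn, from left to right, this step is a retro-Diels-Alder loss of carbon dioxide from the bicyclic adduct of a 2-pyrone and an alkene. C3 carries the methyl ester group. C4 stands next to the ring carbon that bears the aldehyde group, and C8 stands next to the ring carbon that bears the methyl group. C4 and C8 each carry one hydrogen. C6 is the carbonyl carbon of a lactone, and O9 is the ring oxygen of that lactone. The reactant `COC(=O)[C:3]1=[CH:5][C@@H:8]2[C:6](=O)[O:9][C@H:4]1[C@H](C=O)[C@H]2C` is built on a six-membered carbon ring with one double bond, spanned by a lactone bridge of two atoms. C4 and C8 are the ring atoms at the ends of that bridge, and the ring double bond lies between C3 and C5. On the product side stand two molecules: `COC(=O)[C:3]1=[CH:4][C@H](C=O)[C@@H](C)[CH:8]=[CH:5]1`, a cyclohexadiene, and `O=[C:6]=[O:9]`, carbon dioxide. Two bonds break, C8-C6 and C4-O9, and the drawing shows no new bond between atoms that were apart in the reactant. These two bonds are the links between the bridge and the carbon ring. C6 and O9, with the carbonyl oxygen on C6, make up the carbon dioxide, and O9-C6 rises to a double bond. Inside the carbon ring, C3-C4 and C8-C5 each rise to a double bond, and C5-C3 drops to a single bond. C4 and C8 are the outer carbons of the diene, and C3, with its ester group, is one of the inner pair. In this class one molecule becomes two; the geometries, the harmonic frequencies and the energies all come from one level, B3LYP-D3(BJ)/def2-SVP in the gas phase; for both reaction energies the reactant side's energy is taken off the product side's: a difference between the separate, relaxed molecules of the two sides. This step's reaction energy is -1.3 kcal/mol in electronic energy and -4.9 kcal/mol with zero-point energy: a correction of -3.6 kcal/mol. Every vibration keeps some energy even at absolute zero, its zero-point energy; two molecules made from one have fewer vibrations together than the one had. Whatever the class, over 8,144 computed steps in which one molecule becomes two, the largest with 24 non-hydrogen atoms, the median correction is -3.8 kcal/mol, four in five from -5.0 kcal/mol to -2.4 kcal/mol; for a step whose class is not counted, that gives: electronic reaction energy less 3.8 kcal/mol, margin 1.4 kcal/mol. For the 384 steps counted in this class alone the correction has a median of -3.6 kcal/mol and spans -3.8 kcal/mol to -3.1 kcal/mol in four cases of five; this step's own correction lies inside that range. On a further step of the class the estimate of the reaction energy with zero-point energy is its electronic reaction energy less 3.6 kcal/mol, give or take 0.5 kcal/mol (how far that range reaches from its median); such a margin covers the correction alone and says nothing of how accurate either reaction energy is. On this step the coarser rule gives -5.1 kcal/mol against -4.9 kcal/mol computed: 0.2 kcal/mol apart, inside the coarser rule's margin of 1.4 kcal/mol. The class's rule on this step: -1.3 kcal/mol less 3.6 kcal/mol gives -4.9 kcal/mol, which is the computed value to the tenth; the nearer estimate is the class's.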